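`[CH3:2][OH:7].C[C:3](C)=[N:4]c1c(F)c(F)c(F)c(F)c1F`

Look at the two partners as drawn, and start with what sits on the atoms that are going to react. On one side you have an alcohol: C2 carries three hydrogens, H2 among them, and its fourth bond goes to O7, which carries H7. On the other side you have an imine. Its carbon, C3, bears two methyl groups and has a double bond to N4. And N4? It bears the aryl ring and no hydrogen. That ring has six carbons, one joined to the nitrogen, and a fluorine stands on each of the other five.

Here is the whole reaction, with the reacting atoms labelled: `[CH3:2][OH:7].C[C:3](C)=[N:4]c1c(F)c(F)c(F)c(F)c1F>>[CH2:2]=[O:7].C[CH:3](C)[NH:4]c1c(F)c(F)c(F)c(F)c1F`.

What has to happen? Go through the two sides atom by atom. On the right you find formaldehyde and a saturated amine: C3 now carries the former H2 beside its two methyl groups, and N4 carries the former H7 beside the ring. Where do those two hydrogens come from? Both come from the alcohol, H2 from C2 and H7 from O7. So the alcohol gives up two hydrogens, one from carbon and one from oxygen, and the imine takes up both, one on carbon and one on nitrogen. Notice the pairing: the hydrogen that leaves carbon lands on carbon, and the hydrogen that leaves oxygen lands on nitrogen.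

Which bonds change? H2-C2 breaks and H2-C3 forms; O7-H7 breaks and H7-N4 forms. That makes two bonds broken and two formed in the same step. C2-O7 rises to a double bond, and C3-N4 drops to a single bond. The ring, its fluorines and the two methyl groups take no part in the bond changes as drawn.

How high is the saddle point between these two sides? Energies are electronic, at B3LYP-D3(BJ)/def2-SVP; the barrier is counted from the complex of the two partners; each number in a solvent rests on single points at the gas-phase geometries and is set against the gas phase; 0.5 kcal/mol or less counts as about the same. For this exchange of hydrogens the calculation gives a barrier of 36.6 kcal/mol in the gas phase. In acetonitrile the conductor-like model lowers the barrier by 0.7 kcal/mol and SMD lowers it by 0.5 kcal/mol: the second counts as about the same as in the gas phase. In toluene the conductor-like model lowers the barrier by 0.3 kcal/mol and SMD raises it by 0.2 kcal/mol: both count as about the same as in the gas phase. In the conductor-like model the barrier comes out about the same in acetonitrile and in toluene: 0.4 kcal/mol apart. The charges are IAO charges. The named atoms are the two moving hydrogens H2 and H7, C2 and O7 of the alcohol, and C3 and N4 of the imine; at them H2-C3 and H7-N4 form, H2-C2 and O7-H7 break, C2-O7 rises to a double bond and C3-N4 drops to a single bond. Signs aside, the named atoms bear 0.26 e less charge at the transition state than at the reactant end of the path. Of every 100 steps computed alike whose named atoms bear over 0.10 e less charge, signs aside, at the transition state, acetonitrile in the conductor-like model lowers the barrier in 31, leaves it about the same in 35 and raises it in 34: this step is one of the 31 with the lower barrier; in SMD acetonitrile leaves this step's barrier about the same.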